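Question: in the step `F[C@@:3]1(CC2CCCC2)[N:5]=[N:7]1>>F[C:3]CC1CCCC1.[N:5]#[N:7]`, which bonds are lost, which are new, and what stands at the reacting atoms? A fluorine atom stands on C3, and beside it a methylene group links C3 to a cyclopentane ring. The step drawn here, read from left to right, is a loss of dinitrogen from a diazirine to a carbene. The left side is a single molecule, the diazirine `F[C:3]1(CC2CCCC2)[N:5]=[N:7]1`: its three-membered ring holds one carbon atom and two nitrogen atoms, and the two nitrogen atoms share a double bond. The right side holds two molecules, the carbene `F[C:3]CC1CCCC1` and dinitrogen `[N:5]#[N:7]`. C3-N5 breaks and C3-N7 breaks in the same step, so the ring opens and C3 parts from both nitrogen atoms. No atom takes on a new bonding partner: N5 and N7 are already joined on the left, and N5-N7 is drawn triple on the right, where it has a third bond. C3 holds four bonds on the left and two on the right, and two of its valence electrons stand outside any bond on the right. N5 and N7 make up a diatomic molecule of their own, with a lone pair on each nitrogen atom. Every atom on both sides is drawn without a formal charge. The geometries, the harmonic frequencies and the energies all come from one level, B3LYP-D3(BJ)/def2-SVP in the gas phase; for both reaction energies the reactant side's energy is taken off the product side's: a difference between the separate, relaxed molecules of the two sides; throughout this class one molecule becomes two. In electronic energy the reaction energy is 14.3 kcal/mol, with zero-point energy 9.9 kcal/mol: this step's correction comes to -4.4 kcal/mol. Every vibration keeps some energy even at absolute zero, its zero-point energy; one molecule ends as two, so some vibrations have turned into free motion, and the product side holds less zero-point energy. Taking every class together, over 8,144 computed steps in which one molecule becomes two, none larger than 24 non-hydrogen atoms, the middle one of the corrections is -3.8 kcal/mol; four in five stay between -5.0 kcal/mol and -2.4 kcal/mol; a step of an unknown class can go by this: take 3.8 kcal/mol off its electronic reaction energy, give or take 1.4 kcal/mol. Set apart as this class, 107 counted steps show a median correction of -4.1 kcal/mol, with -4.4 kcal/mol to -3.2 kcal/mol for four in five; the step told here stands at the lower end of that range. With the class known, take 4.1 kcal/mol off a further step's electronic reaction energy to get the one with zero-point energy, with a margin of 0.9 kcal/mol, that range's farthest reach from its median; what the margin covers is the correction's spread, not the error of a reaction energy. For this step the count of molecules alone leads to 10.5 kcal/mol, the calculation to 9.9 kcal/mol: a gap of 0.6 kcal/mol, inside the count's margin of 1.4 kcal/mol. The class's rule yields 14.3 kcal/mol less 4.1 kcal/mol, that is 10.2 kcal/mol, and leaves 0.3 kcal/mol to the computed 9.9 kcal/mol: inside the class's margin of 0.9 kcal/mol; of the two the class's rule lands nearer. With the geometries unchanged, a better level, ωB97M-V/def2-TZVP, gives this step an electronic reaction energy of +7.9 kcal/mol.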